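A single group differs between the two dienes: `CO[C:9]1=[CH:4][CH:7]=[CH:3]C1` bears a methoxy group on C9, and `CC1=CC=CC1` bears a methyl group on that same carbon. The partner is `CC=O` in both cases. Nothing can be assumed yet about this swap, and the first thing to establish is where it sits. The reaction reads `CO[C:9]1=[CH:4][CH:7]=[CH:3]C1.C[CH:1]=[O:8]>>CO[C@@:9]12C[C@@H:3]([CH:7]=[CH:4]1)[C@@H:1](C)[O:8]2`. C9-O8 forms and C3-C1 forms at the other end of the diene. The group therefore stands directly on an atom that gains a bond.

Three things have to be known. How high is each barrier? Does the swap reach only the bond on C9, or also C3-C1? And what charges sit on the reacting atoms?

Barriers mean nothing until their terms are fixed: what follows is electronic energy at ωB97M-V/def2-TZVP on geometries from B3LYP-D3(BJ)/def2-SVP in the gas phase wherever nothing else is named, with each barrier counted from the separated molecules. In the calculation, from the methyl member to the methoxy member the barrier in electronic energy above the separated molecules at ωB97M-V/def2-TZVP//B3LYP-D3(BJ)/def2-SVP in the gas phase goes down by 3.0 kcal/mol, from 18.3 kcal/mol to 15.3 kcal/mol.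

A difference in barriers locates nothing by itself. Each transition state has to be inspected, and at each one the reacting atoms form a ring of six atoms, endo in both members. One more convention is needed for that inspection: charges are IAO charges and bond orders are Wiberg bond orders in the IAO basis, at B3LYP-D3(BJ)/def2-SVP.

The group stands on C9, and the bond to ask about is C9-O8, measured against its partner C3-C1. Which of the two has come further? At the transition state of the methoxy member, C3-C1 is further along than C9-O8, and C3-C1 is further along than C9-O8 at the transition state of the methyl member. That names an order within each member and leaves a question open. How evenly do the two bonds change? In the optimised structures, the synchronicity at the transition state of the methyl member, 0.78, is larger than that at the transition state of the methoxy member, 0.66. What about the other end of the diene, and the overall progress of the new bonds? The two members are about the same in the mean share of their change in bond order that the two forming bonds have made, the charge on C3 and the charge on C1, all at the transition state.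

And where on the path do the saddle points stand? The transition state is central in both members. Where does the step end? The reaction energy in electronic energy between the separate, relaxed molecules of the two sides at ωB97M-V/def2-TZVP//B3LYP-D3(BJ)/def2-SVP in the gas phase for the methyl member, -13.0 kcal/mol, and that for the methoxy member, -13.4 kcal/mol, are about the same. One further pair of barriers belongs beside the first: the barrier in electronic energy above the separated molecules at B3LYP-D3(BJ)/def2-SVP in the gas phase for the methyl member, 15.0 kcal/mol, is higher than that for the methoxy member, 12.1 kcal/mol.

That leaves the charges, starting from the atom that bears the group. What does C9 carry in each member? The charge on C9 at the transition state of the methyl member, 0.17 e, is more negative than that at the transition state of the methoxy member, 0.33 e. What does O8, the other end of that new bond, carry? The charge on O8 at the transition state of the methyl member, -0.49 e, is more positive than that at the transition state of the methoxy member, -0.53 e. Does the charge on O8 go along with the barrier in this pair?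

In this pair the lower barrier in electronic energy above the separated molecules at ωB97M-V/def2-TZVP//B3LYP-D3(BJ)/def2-SVP in the gas phase goes with the more negative charge on O8 at the transition state.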